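Notes to self on the hydroxyl shift in the azo acids. Start from the drawings. The methyl member is `C/[N:3]=[N:7]/[C:5](=O)[OH:4]` and goes to `C[N:3]([N:7]=[C:5]=O)[OH:4]`; the tert-butyl member is `CC(C)(C)/[N:3]=[N:7]/[C:5](=O)[OH:4]` and goes to `CC(C)(C)[N:3]([N:7]=[C:5]=O)[OH:4]`. In both, N3 is doubly bonded to N7, N7 is attached to C5, and C5 carries the carbonyl oxygen and the hydroxyl oxygen O4. N3-O4 forms and O4-C5 breaks. N3-N7 drops to a single bond, and N7-C5 rises to a double bond. The reacting atoms N3, N7, C5 and O4 form a ring of four atoms at the transition state. The one thing that varies is the alkyl group, and it sits directly on N3, the atom that receives O4.

From the structures alone, the forecaster reasoned that N3 would go from two neighbours to three. It reasoned that the incoming oxygen would be pushed close to the alkyl group in the tight ring. The forecaster expected a tert-butyl group to demand more room there than a methyl group. It thought as well that tert-butyl would donate slightly more and should leave N3 less willing to accept the oxygen. The forecaster concluded that both effects would point toward the methyl member having the lower barrier, with a real gap between the two.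

Convention for the energies: what follows is electronic energy at ωB97M-V/def2-TZVP on geometries from B3LYP-D3(BJ)/def2-SVP in the gas phase wherever nothing else is named, with each barrier counted from the minimum at the reactant end of the path. On which member comes out below, the blind forecast that the methyl member would have the lower barrier does not hold: the barrier in electronic energy above the minimum at the reactant end of the path at ωB97M-V/def2-TZVP//B3LYP-D3(BJ)/def2-SVP in the gas phase for the tert-butyl member, 70.9 kcal/mol, is lower than that for the methyl member, 72.4 kcal/mol. The barrier in electronic energy above the minimum at the reactant end of the path at ωB97M-V/def2-TZVP//B3LYP-D3(BJ)/def2-SVP in the gas phase of the tert-butyl member lies 1.5 kcal/mol below that of the methyl member. For the size of the gap, the blind forecast of 1.5 kcal/mol for the gap by which the methyl member would lie below the other, both barriers taken in electronic energy above the minimum at the reactant end of the path at ωB97M-V/def2-TZVP//B3LYP-D3(BJ)/def2-SVP in the gas phase, came out 3.0 kcal/mol too large.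

Now the two transition states, bond by bond. A word on the definitions: the charges are IAO charges and the bond orders are of Wiberg's kind, in the IAO basis, at B3LYP-D3(BJ)/def2-SVP. The group stands on N3. The bond to ask about next is the new one to O4: the share of its change in bond order that N3-O4 has made at the transition state of the methyl member, 57%, and the share of its change in bond order that O4-N3 has made at the transition state of the tert-butyl member, 56%, are about the same. For the bond that O4 leaves, the share of its change in bond order that O4-C5 has made at the transition state of the methyl member, 52%, and the share of its change in bond order that C5-O4 has made at the transition state of the tert-butyl member, 53%, are about the same. Within the methyl member, N3-O4 and O4-C5 are about equally far along at the transition state of the methyl member; within the tert-butyl member, O4-N3 and C5-O4 are about equally far along at the transition state of the tert-butyl member. As to the place on the path, the transition state is central in both members.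

Charges on the reacting atoms, starting with the atom that bears the group: the charge on N3 at the transition state of the methyl member, 0.06 e, and that at the transition state of the tert-butyl member, 0.05 e, are about the same. On the migrating oxygen, the charge on O4 at the transition state of the methyl member, -0.47 e, and that at the transition state of the tert-butyl member, -0.48 e, are about the same. On the carbon it departs from, the charge on C5 at the transition state of the methyl member, 0.53 e, and that at the transition state of the tert-butyl member, 0.53 e, are about the same.

Where the step ends: the reaction energy in electronic energy between the minima at the two ends of the path at ωB97M-V/def2-TZVP//B3LYP-D3(BJ)/def2-SVP in the gas phase for the methyl member, 37.8 kcal/mol, and that for the tert-butyl member, 37.9 kcal/mol, are about the same.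

To finish, the geometry's own level, one member at a time. The methyl member has a barrier of 68.2 kcal/mol in electronic energy above the minimum at the reactant end of the path at B3LYP-D3(BJ)/def2-SVP in the gas phase for the methyl member. The tert-butyl member has a barrier of 66.3 kcal/mol in electronic energy above the minimum at the reactant end of the path at B3LYP-D3(BJ)/def2-SVP in the gas phase for the tert-butyl member.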